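`[O:9]=[CH2:2].C=C(C)[C:1](O)([OH:4])[CH3:7]`

Formaldehyde brings a carbonyl group with two hydrogens on C2 and O9 at its other end, and its partner carries four groups on one carbon, C1: a hydroxyl group made of O4 and H4, a second hydroxyl group, the methyl carbon C7 and an isopropenyl group: `[O:9]=[CH2:2].C=C(C)[C:1](O)([OH:4])[CH3:7]>>C=C(C)[C:1](O)=[O:4].[OH:9][CH2:2][CH3:7]`. This step is classed by the bonds that change in it: a carbon-carbon bond forms, a hydrogen-oxygen bond forms, a carbon-carbon bond breaks, a hydrogen-oxygen bond breaks, a carbon-oxygen single bond becomes a double bond and a carbon-oxygen double bond becomes a single bond; the other members are steps that start from two molecules, taken from a public data set and computed anew, that share this pattern. The class takes in which changing bonds share an atom and leaves out all else in a structure; in size the members go up to 10 non-hydrogen atoms. C1 carries no hydrogen, and the isopropenyl group joins it through its substituted alkene carbon, which bears a methyl group and a methylene end. C7-C1 breaks and C2-C7 forms, which carries the methyl group from C1 to C2. In the same step H4-O4 breaks and O9-H4 forms, which takes H4 from O4 to O9. C1-O4 rises to a double bond, and C2-O9 drops to a single bond. At the saddle point C1, C7, C2, O9, H4 and O4 form a ring of six atoms. The products are methacrylic acid, where C1 is now a carboxylic acid carbon with O4 as its carbonyl oxygen, and ethanol, where C2 now bears the methyl carbon C7 and O9 is a hydroxyl oxygen. On geometries from B3LYP-D3(BJ)/def2-SVP throughout: electronic energies in the gas phase, with barriers from the separated molecules. This step's barrier is 54.1 kcal/mol at B3LYP/def2-SVP and 48.4 kcal/mol at B3LYP-D3(BJ)/def2-SVP: it moves by -5.7 kcal/mol. Over 119 steps of the class, computed alike, that change has a median of -6.4 kcal/mol; its middle eight tenths run from -8.1 kcal/mol to -5.0 kcal/mol: this step lies inside that span. For a next step computed alike expect the barrier at B3LYP-D3(BJ)/def2-SVP within 1.7 kcal/mol of its barrier at B3LYP/def2-SVP plus the class's median: in the class itself that held for eight of ten or more of the steps. With nothing added this step's barrier at B3LYP/def2-SVP lies 5.7 kcal/mol from the one at B3LYP-D3(BJ)/def2-SVP; the class's median brings it to 47.7 kcal/mol, which is 0.7 kcal/mol off: within the allowance. This step is one of the 119 steps counted.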